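The reacting atoms of `C[C:4]1=[CH:7][CH:10]=[C:11](C(F)(F)F)[CH2:1][CH2:13]1` are two bonded ring methylene carbons: C1 stands next to C11, which carries the trifluoromethyl group, and C13 stands next to C4, which carries the methyl group. In `[CH:6]#[CH:5]`, C5 and C6 carry only their own hydrogens. The reaction as drawn is `C[C:4]1=[CH:7][CH:10]=[C:11](C(F)(F)F)[CH2:1][CH2:13]1.[CH:6]#[CH:5]>>C[c:4]1[cH:7][cH:10][c:11](C(F)(F)F)[cH:1][cH:13]1.[CH2:6]=[CH2:5]`. As drawn, from left to right, this step is a transfer of two hydrogens from a cyclohexadiene to an alkyne, drawn as one step. Partner A is `C[C:4]1=[CH:7][CH:10]=[C:11](C(F)(F)F)[CH2:1][CH2:13]1`, which bears C1, C4, C7, H13, C10, C11, H1 and C13, and partner B is `[CH:6]#[CH:5]`, which bears C5 and C6.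

Two bonds break, H1-C1 and C13-H13, and two bonds form, H1-C6 and H13-C5. The drawn products are the six-membered carbocycle `Cc1ccc(C(F)(F)F)cc1` and `[CH2:6]=[CH2:5]`, whose C6-C5 link is a double bond. Do the two hydrogens move as a pair or one at a time? How far has each bond come at the saddle point?

The bonds to be broken start from an H1-C1 distance of 1.10 Å at the reactant end of the path and a C13-H13 distance of 1.11 Å. The saddle point, with a single imaginary frequency of 1287i cm-1, has lengths of 1.48 Å for H1-C6 and 1.51 Å for H13-C5 and 1.26 Å for H1-C1 and 1.26 Å for C13-H13 at the transition state. The new bonds end at an H1-C6 distance of 1.09 Å at the product end of the path and an H13-C5 distance of 1.09 Å. In what follows, the bond orders are of Wiberg's kind, in the IAO basis and the charges are IAO charges, at B3LYP-D3(BJ)/def2-SVP. The four forming and breaking bonds have made 35% of their change in bond order on average at the transition state, and the saddle point is early. Within each kind of bond, along the path H1-C6 and H13-C5 change together, and along the path H1-C1 and C13-H13 change together. For the whole path, along the path the bonds change in one stage.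

Which partner gives up electrons on the way to the saddle point? Partner A has given up 0.09 e of charge at the transition state, and partner B has taken up 0.09 e of charge at the transition state. What does it cost to bend each partner into shape? For the energies, energies are given in free energy (low modes after Grimme, 1 atm) at ωB97M-V/def2-TZVP//B3LYP-D3(BJ)/def2-SVP in the gas phase and a barrier is counted from the complex of the two partners, unless something else is named. The electronic distortion energy of partner A at B3LYP-D3(BJ)/def2-SVP in the gas phase, 24.8 kcal/mol, is larger than that of partner B, 13.8 kcal/mol. Set beside these costs stands an electronic interaction energy of -16.4 kcal/mol between the two distorted partners at the transition state at B3LYP-D3(BJ)/def2-SVP in the gas phase.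

How high is the climb from the complex? The calculation gives a 34.5 kcal/mol barrier at ωB97M-V/def2-TZVP//B3LYP-D3(BJ)/def2-SVP in the gas phase, in free energy (low modes after Grimme, 1 atm), above the complex of the two partners. Where does the step end? Its end comes with a reaction energy of -46.2 kcal/mol at ωB97M-V/def2-TZVP//B3LYP-D3(BJ)/def2-SVP in the gas phase, in free energy (low modes after Grimme, 1 atm), between the minima at the two ends of the path.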